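Student: What does "the barrier" of this step mean, and how high is it?

Tutor: Start with what is drawn, `C1CO[B:7]([O:4][CH:1]=[CH2:5])O1.C[CH:9]=[O:3]>>C[C@H:9]([CH2:5][CH:1]=[O:4])[O:3][B:7]1OCCO1`. B7 stands in a ring of five atoms, bound to two ring oxygens, and its third oxygen is O4. O4 is bonded to C1, and C1 carries the methylene end C5 through a double bond. In the other molecule, C9 bears a methyl group and a hydrogen and is doubly bonded to O3.

The step drawn here, read from left to right, is an aldol addition of a boron enolate to an aldehyde over a ring of six in which boron passes from the enolate's oxygen to the aldehyde's.

So C5-C9 forms, B7-O3 forms and O4-B7 breaks. Then C1-O4 rises to a double bond, while C5-C1 and O3-C9 each drop to a single bond. The atoms C5, C9, O3, B7, O4 and C1 make up the ring of six, and at the transition state it is a chair.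

Now look at what a forecaster made of these structures. The forecaster reasoned that the two ring oxygens would donate into the empty boron orbital and weaken its hold on O3. The forecaster thought that the carbon-carbon bond formation would then do more of the work and that the barrier would rise somewhat. It reasoned that a fairly electrophilic aldehyde should help. The forecaster assumed that electronic energies would carry no entropic penalty. The forecaster judged that replacing a carbon-carbon double bond with a saturated carbon and a new carbonyl would be favourable. It thought that one boron-oxygen bond would merely be traded for another. It concluded that the step should be clearly exothermic.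

A height needs a convention before it means anything. For all that follows, the level is ωB97M-V/def2-TZVP//B3LYP-D3(BJ)/def2-SVP in the gas phase and the energies are given in electronic energy, unless something else is named; a barrier is counted from the separated molecules. For this step the calculation gives a 10.4 kcal/mol barrier in electronic energy above the separated molecules at ωB97M-V/def2-TZVP//B3LYP-D3(BJ)/def2-SVP in the gas phase.

The blind forecast of 14.0 kcal/mol for the barrier in electronic energy above the separated molecules at ωB97M-V/def2-TZVP//B3LYP-D3(BJ)/def2-SVP in the gas phase was 3.6 kcal/mol too high.

Next, ask where the count starts. A second starting point is the complex that the two partners form. From there the same saddle point stands at a 16.2 kcal/mol barrier in electronic energy above the complex of the two partners at ωB97M-V/def2-TZVP//B3LYP-D3(BJ)/def2-SVP in the gas phase.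

The same question can be put to the method that optimised the geometries. Counted from the complex of the two partners the barrier in electronic energy at B3LYP-D3(BJ)/def2-SVP in the gas phase is 8.2 kcal/mol higher than counted from the separated molecules. One caution: in a basis of this size each partner borrows the other's basis functions once the two are close, which lowers the complex and the transition state by a few kcal/mol against the separated molecules (basis-set superposition).

The method itself is the next thing to vary, with the geometries left as they are. On the geometries optimised at B3LYP-D3(BJ)/def2-SVP, the saddle point's and those of the minima on both sides, the barrier in electronic energy above the separated molecules in the gas phase comes to 6.5 kcal/mol at B3LYP-D3(BJ)/def2-SVP, 13.9 kcal/mol at B3LYP/6-31G(d), 4.7 kcal/mol at M06-2X/6-31G(d), 13.5 kcal/mol at ωB97X-D/def2-TZVP and 10.4 kcal/mol at ωB97M-V/def2-TZVP.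

Taken one at a time, set against B3LYP-D3(BJ)/def2-SVP, B3LYP/6-31G(d)//B3LYP-D3(BJ)/def2-SVP raises the barrier, counted from the separated molecules, by 7.4 kcal/mol, both in electronic energy in the gas phase. Next, set against B3LYP-D3(BJ)/def2-SVP, ωB97X-D/def2-TZVP//B3LYP-D3(BJ)/def2-SVP raises the barrier, counted from the separated molecules, by 7.0 kcal/mol, both in electronic energy in the gas phase. Last, set against B3LYP-D3(BJ)/def2-SVP, M06-2X/6-31G(d)//B3LYP-D3(BJ)/def2-SVP lowers the barrier, counted from the separated molecules, by 1.8 kcal/mol, both in electronic energy in the gas phase.

The path ends at the product, `C[C@H](CC=O)OB1OCCO1`. The path has a -20.3 kcal/mol reaction energy in electronic energy between the minima at the two ends of the path at ωB97M-V/def2-TZVP//B3LYP-D3(BJ)/def2-SVP in the gas phase. It also has a -19.7 kcal/mol reaction energy in electronic energy between the minima at the two ends of the path at B3LYP-D3(BJ)/def2-SVP in the gas phase. The step has a -26.1 kcal/mol reaction energy in electronic energy between the separate, relaxed molecules of the two sides at ωB97M-V/def2-TZVP//B3LYP-D3(BJ)/def2-SVP in the gas phase.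

The blind forecast of -17.0 kcal/mol for the reaction energy in electronic energy between the separate, relaxed molecules of the two sides at ωB97M-V/def2-TZVP//B3LYP-D3(BJ)/def2-SVP in the gas phase was 9.1 kcal/mol too high.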